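`C=[CH:7][O:8][C:2](O)(O)[O:9]C`

Four atoms carry the whole event, and at the saddle point they close into a ring of four: C7, O8, C2 and O9. What can be read off the drawn structures before any energy is asked for? The starting molecule is `C=[CH:7][O:8][C:2](O)(O)[O:9]C`. Its central carbon C2 holds four oxygen atoms: two hydroxyl groups, the methoxy oxygen O9, and O8, which links C2 to the vinyl carbon C7. The products are `O[C:2](O)=[O:8]` and `C=[CH:7][O:9]C`. In the second of them the vinyl carbon is bonded to O9. So the vinyl group changes its oxygen partner. C7-O9 forms. C7-O8 breaks. C2-O9 breaks. C2-O8 rises to a double bond, and O8 stays with C2 as the carbonyl oxygen of the first product. The whole change reads `C=[CH:7][O:8][C:2](O)(O)[O:9]C>>O[C:2](O)=[O:8].C=[CH:7][O:9]C`.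

A sceptic stops here. The drawing says which bonds change; it says nothing about the cost. How high is the barrier of such a swap? And how far does the answer depend on the level that is asked? Before any energy can be quoted, the convention has to be fixed: energies are given in electronic energy at B3LYP-D3(BJ)/def2-SVP in the gas phase, unless something else is named, and a barrier is counted from the minimum at the reactant end of the path. The saddle point and the minima on both sides were optimised at that level, and every other level is a single point on those geometries.

What does the geometry's own level say of the climb? The calculation finds a 57.2 kcal/mol barrier in electronic energy above the minimum at the reactant end of the path at B3LYP-D3(BJ)/def2-SVP in the gas phase. Where does the path end? The same level yields a reaction energy in electronic energy between the minima at the two ends of the path at B3LYP-D3(BJ)/def2-SVP in the gas phase that comes to -15.5 kcal/mol.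

The next thing to know is what remains when the dispersion correction is left out of the name and the basis set is kept. The single points return a 57.3 kcal/mol barrier in electronic energy above the minimum at the reactant end of the path at B3LYP/def2-SVP//B3LYP-D3(BJ)/def2-SVP in the gas phase. As for the shift, set against B3LYP-D3(BJ)/def2-SVP, B3LYP/def2-SVP//B3LYP-D3(BJ)/def2-SVP moves the barrier, counted from the minimum at the reactant end of the path, by 0.1 kcal/mol, which counts as about the same, both in electronic energy in the gas phase. For the two ends of the path this level has a reaction energy in electronic energy between the minima at the two ends of the path at B3LYP/def2-SVP//B3LYP-D3(BJ)/def2-SVP in the gas phase that comes to -16.6 kcal/mol.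

Now a level that differs in both parts of its name. Here the computed climb is a 61.0 kcal/mol barrier in electronic energy above the minimum at the reactant end of the path at M06-2X/def2-TZVP//B3LYP-D3(BJ)/def2-SVP in the gas phase. Set against B3LYP-D3(BJ)/def2-SVP, M06-2X/def2-TZVP//B3LYP-D3(BJ)/def2-SVP raises the barrier, counted from the minimum at the reactant end of the path, by 3.8 kcal/mol, both in electronic energy in the gas phase. Between the end points this level puts a reaction energy in electronic energy between the minima at the two ends of the path at M06-2X/def2-TZVP//B3LYP-D3(BJ)/def2-SVP in the gas phase that comes to -12.8 kcal/mol.

One level is left, with the same basis set as the one just asked. What does it make of the end points? It comes out with a reaction energy in electronic energy between the minima at the two ends of the path at ωB97M-V/def2-TZVP//B3LYP-D3(BJ)/def2-SVP in the gas phase that comes to -14.6 kcal/mol. And of the saddle point? The result is a 57.4 kcal/mol barrier in electronic energy above the minimum at the reactant end of the path at ωB97M-V/def2-TZVP//B3LYP-D3(BJ)/def2-SVP in the gas phase. Set against B3LYP-D3(BJ)/def2-SVP, ωB97M-V/def2-TZVP//B3LYP-D3(BJ)/def2-SVP moves the barrier, counted from the minimum at the reactant end of the path, by 0.1 kcal/mol, which counts as about the same, both in electronic energy in the gas phase.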